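Notes to self on this step. One partner is `C[NH:3][NH:1][CH3:6]`: N3 carries a methyl group and one hydrogen and is bonded straight to N1, and N1 carries C6, a methyl carbon. H6 is one of the three hydrogens on C6. The other partner is `CN[CH:5]=[O:4]`: C5 carries one hydrogen, a methylamino group and the doubly bonded O4. On the right of the arrow stand `[NH:1]=[CH2:6]` and `CN[CH:5]([OH:4])[NH:3]C`.

Reading the labels across the arrow: N3-C5 is a new bond and H6-O4 is a new bond, while C6-H6 breaks and N1-N3 breaks. C5-O4 drops to a single bond and C6-N1 rises to a double bond. N3 leaves N1 for C5, and H6 leaves C6 for O4. The reacting atoms form a ring of six atoms at the transition state: N3, C5, O4, H6, C6 and N1.

Now the forecast from the structures alone. The forecaster reasoned that C6-H6 and N1-N3 would be strong bonds with little preparation for cleavage, though it was mistaken about the strength of N1-N3: the N-N single bond of a hydrazine is weak. It thought the carbonyl at C5 a poor electrophile, since the lone pair of the neighbouring nitrogen would already be delocalized into it. The forecaster concluded that the barrier would be high, above those of ordinary pericyclic reactions. The attack of the N3 lone pair on C5 should come as the opening event. Negative charge building on O4 should then pull H6 off C6, and the N1-N3 bond would let go as C6-H6 weakened. The forecaster concluded that N3-C5 would change earlier along the path than C6-H6. It expected a single stage all the same, with one transition state and no shelf on the way. The breaking bonds would be strong, on the forecaster's mistaken view of N1-N3, and the products would not be strongly stabilized, so the transition state should lie roughly midway.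

Now the calculation. Convention for all that comes: energies are given in electronic energy at B3LYP-D3(BJ)/def2-SVP in the gas phase, unless something else is named, and a barrier is counted from the complex of the two partners. Likewise, by bond order is meant the Wiberg bond order in the IAO basis, by charge the IAO charge.

The four bonds to watch on the way up are N3-C5, H6-O4, C6-H6 and N1-N3. 50% into the stretch of the path in which the bonds change, the electronic energy at B3LYP-D3(BJ)/def2-SVP in the gas phase stands at 40.4 kcal/mol above the complex of the two partners; N3-C5 is 1.70 Å long (bond order 0.58), H6-O4 is 1.77 Å long (0.06), C6-H6 is 1.09 Å long (0.88), N1-N3 is 1.50 Å long (0.97).

Next question: where is the saddle point in this stretch? The transition state comes at 73% of the stretch of the path in which the bonds change. And how high is it? The calculation gives a barrier in electronic energy above the complex of the two partners at B3LYP-D3(BJ)/def2-SVP in the gas phase that comes to 67.6 kcal/mol. Beside that number stands a barrier in electronic energy above the complex of the two partners at ωB97M-V/def2-TZVP//B3LYP-D3(BJ)/def2-SVP in the gas phase that comes to 69.8 kcal/mol. On the height itself, the blind forecast of 46.0 kcal/mol for the barrier in electronic energy above the complex of the two partners at B3LYP-D3(BJ)/def2-SVP in the gas phase lies 21.6 kcal/mol under the calculated value.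

Now the state of the ring at the saddle point. N3-C5 is further along than C6-H6 at the transition state, and at the transition state, C6-H6 and H6-O4 are about equally far along. At the transition state, N3-C5 is further along than N1-N3. As for its place on the path, the blind forecast that the transition state would be central holds: judged by how far the bond changes have come, the transition state is central.

What about the sequence of the bond changes? N3-C5 reaches half of its change at 43% of the stretch of the path in which the bonds change, and C6-H6 reaches half of its change at 73% of that stretch. N1-N3 reaches half of its change at 75% of that stretch. Along the path C6-H6 and N1-N3 change together. The blind forecast that N3-C5 would change before C6-H6 along the path holds: along the path N3-C5 changes before C6-H6. How many stages does the path have? The forecast that the path would run in one stage holds: the path runs in one stage.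

Another place to look, across the saddle point: C6-H6 and H6-O4, the two bonds to H6, and N1-N3. 74% into the stretch of the path in which the bonds change, the electronic energy at B3LYP-D3(BJ)/def2-SVP in the gas phase stands at 67.3 kcal/mol above the complex of the two partners; N3-C5 is 1.52 Å long (bond order 0.86), H6-O4 is 1.24 Å long (0.44), C6-H6 is 1.38 Å long (0.43), N1-N3 is 1.84 Å long (0.56). The point at 74% of that stretch is not the path's end: its energy stands 58.8 kcal/mol above the minimum at the product end of the path. The step carries a reaction energy in electronic energy between the minima at the two ends of the path at B3LYP-D3(BJ)/def2-SVP in the gas phase that comes to 8.5 kcal/mol.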